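`Br[c:5]1o[cH:3][cH:9][cH:2]1.C1CC1[CH:4]=[O:8]>>Br[C@@:5]12O[C@@H:3]([CH:9]=[CH:2]1)[C@H:4](C1CC1)[O:8]2`

`CO[c:5]1o[cH:3][cH:9][cH:2]1.C1CC1[CH:4]=[O:8]>>CO[C@:5]12O[C@H:3]([CH:9]=[CH:2]1)[C@@H:4](C1CC1)[O:8]2`

The two reactions drawn here belong to one class: read from left to right, each is a hetero-Diels-Alder reaction of a diene with a heterodienophile.

One change separates the two drawings: the group on C5 is bromo in the bromo member and methoxy in the methoxy member. Everything else is shared. In each member the diene is a furan ring, read round as C5, the ring oxygen, C3, C9, C2, with hydrogens on C3, C9 and C2. The partner in both is the same aldehyde, with a cyclopropyl ring on C4 and C4-O8 as its carbon-oxygen double bond. Two bonds form, C3-C4 and C5-O8, and no bond breaks as drawn. Inside the furan ring, C3-C9 drops to a single bond, as does C2-C5, and C9-C2 rises to a double bond. C4-O8 drops to a single bond. So the changed group sits directly on a reacting atom: C5 is the end of the diene that takes on the aldehyde oxygen. Each product is a bicycle: a new six-membered ring of C5, C2, C9, C3, C4 and O8, bridged across C5 and C3 by the furan oxygen. C5 ends up bonded to the group, two oxygens and C2, and C4 keeps its cyclopropyl ring.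

Each structure is the one optimised in the gas phase, and the solvent model is laid on it by a single point; every barrier below is an electronic energy at B3LYP-D3(BJ)/def2-SVP; at 1.0 kcal/mol or less a gap counts as too close to call; a barrier means, for both members, the height above the separated molecules.

In the gas phase, the bromo member has a barrier of 27.1 kcal/mol and the methoxy member one of 17.1 kcal/mol; between the two lies a gap of 10.0 kcal/mol, the methoxy member being the lower.

In a conductor-like polarizable continuum model of toluene one finds a barrier of 27.0 kcal/mol for the bromo member and of 17.6 kcal/mol for the methoxy member; the methoxy member's is the lower by 9.4 kcal/mol.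

Set against the gas phase, the conductor-like model of toluene moves the bromo member's barrier by -0.1 kcal/mol and the methoxy member's by +0.5 kcal/mol; taken as the methoxy member's barrier less the bromo member's, the gap is -10.0 kcal/mol in the gas phase and -9.4 kcal/mol in the conductor-like model of toluene, a move of 0.6 kcal/mol.

Over 507 counted pairs, made of 515 reactions of this class, 0.5 kcal/mol is the median size of a barrier's move and 0.3 kcal/mol that of a gap's; eight of ten gaps move by 0.7 kcal/mol or less; 355 of the pairs have a gap that is called in the gas phase: in the conductor-like model of toluene the order is kept in 337 of these, turned round in none and too close to call in 18; this pair is one of those counted.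

As for a further pair of this class, the estimate of the gap in the conductor-like model of toluene is the gap in the gas phase, to within 0.7 kcal/mol in eight cases of ten; against a gap's 0.3 kcal/mol, a barrier's own median move is 0.5 kcal/mol: more, but not twice as much; these numbers leave aside how near the continuum model comes to the truth.

Worked on this pair: a move of 0.6 kcal/mol, within the 0.7 kcal/mol that eight of ten keep; the pair's order holds: the methoxy member has the lower barrier in the gas phase and in the conductor-like model of toluene.

How often such an estimate holds was counted on some computed cases of the class; for further cases it may hold less often.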